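`[CH:7]#[N+:2][CH2-:4].CS/[CH:9]=[CH:8]/C`

You have two bonds to make here, C7-C8 and C4-C9, and you read them off the reaction as drawn: `[CH:7]#[N+:2][CH2-:4].CS/[CH:9]=[CH:8]/C>>CS[C@H:9]1[CH2:4][N:2]=[CH:7][C@@H:8]1C`. As drawn, from left to right, this step is a 1,3-dipolar cycloaddition of a nitrile ylide to an alkene. What stands on the left? One partner is `[CH:7]#[N+:2][CH2-:4]`, the nitrile ylide: C7 carries one hydrogen and a triple bond to N2, N2 carries the formal positive charge, and C4 is a methylene end with the formal negative charge. The other is `C/[CH:8]=[CH:9]/SC`, the alkene: C9 bears a methylthio group, C8 bears a methyl group, and these two groups stand trans across the double bond. And on the right? A single molecule, `CS[C@H:9]1[CH2:4][N:2]=[CH:7][C@@H:8]1C`, with a five-membered ring of C4, N2, C7, C8 and C9 and no formal charges. What is gone? C8-C9 drops to a single bond, and the triple bond of the ylide becomes a double bond in the ring. C8 and C9 are stereocentres in the product as drawn.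

The geometries come from B3LYP-D3(BJ)/def2-SVP and stay the same at both levels; a reaction energy is the difference between the separate, relaxed molecules of the two sides; all energies are electronic energies in the gas phase. From B3LYP/def2-SVP to B3LYP-D3(BJ)/def2-SVP this step's reaction energy goes from -60.6 kcal/mol to -68.9 kcal/mol, a shift of -8.3 kcal/mol. In this class, with 262 steps counted, shifts run from -9.0 kcal/mol to -6.1 kcal/mol in eight cases of ten, with a median of -7.4 kcal/mol; among those counted, this step lies inside that span. As to a further step of the class, take 7.4 kcal/mol off the value at B3LYP/def2-SVP, and the result estimates that step's reaction energy at B3LYP-D3(BJ)/def2-SVP, usually to within 1.6 kcal/mol, as far as that span reaches from the median; the margin tells how well the one level can stand in for the other in this class, not how accurate either is. This step by the rule: -60.6 kcal/mol less 7.4 kcal/mol comes to -68.0 kcal/mol; the value computed at B3LYP-D3(BJ)/def2-SVP is -68.9 kcal/mol; the two values lie 0.9 kcal/mol apart, inside the margin.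

How often such an estimate holds was counted on some computed cases of the class; for further cases it may hold less often.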